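Let us begin with what is drawn on the board and take each reacting atom in turn. On the left we have acetic acid, `C[C:5](=[O:8])O`. Its carbon C5 carries a methyl group and a hydroxyl group, and its carbonyl oxygen is O8. The hydroxyl oxygen has no label, and it stands on none of our lists of changing bonds. Beside the acid we have `C#[C:2][CH:1](C)[CH3:4]`. Here C1 is a carbon with one hydrogen and three carbon neighbours: the ethynyl carbon C2, an unlabelled methyl group, and a second methyl carbon, C4. On C4 we mark one hydrogen, H4.

With all the labels on, the step as drawn is `C[C:5](O)=[O:8].C#[C:2][CH:1](C)[CH3:4]>>C[CH:1]=[CH2:4].C#[C:2][C:5](C)(O)[OH:8]`.

Now we can go through what the drawing asks for. Two bonds form, C2-C5 and H4-O8. Two bonds break, C1-C2 and C4-H4. C1-C4 rises to a double bond, and C5-O8 drops to a single bond. The reacting atoms form a ring of six atoms, running C1, C2, C5, O8, H4, C4 and back to C1. On the right we write propene, `[CH2:4]=[CH:1]C`, with C1 and C4 doubly bonded. Next to it we write `C#[C:2][C:5](C)(O)[OH:8]`, where C5 now carries the ethynyl group, the methyl group and two hydroxyl groups, one of them made from O8 and H4.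

From these structures one would expect a very high barrier. The forecaster reasoned that a migrating carbon should be much harder to move through such a ring than a hydrogen. It reasoned that C2 would have to be bonded to C1 and C5 at once. The transition state should lie late and should resemble the product. The forecaster expected the shift of H4 from C4 to O8 to be the easier motion. C4-H4 should lengthen before H4-O8 is really formed. The alkynyl migration should then come in a second phase, so the path would show two stages.

Now we turn to the calculation. Barriers are counted from the complex of the two partners; unless something else is named they are given in electronic energy, in the gas phase, at B3LYP-D3(BJ)/def2-SVP. The bond orders are of Wiberg's kind, in the IAO basis.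

Where do C2 and H4 stand, between their old partners and their new ones, at our first stop on the path? At 24% of the stretch of the path in which the bonds change the electronic energy at B3LYP-D3(BJ)/def2-SVP in the gas phase is 54.2 kcal/mol above the complex of the two partners, with C2-C5 at 1.98 Å (bond order 0.28), H4-O8 at 1.68 Å (0.07), C1-C2 at 1.56 Å (0.95), C4-H4 at 1.08 Å (0.87).

We keep those four bonds on the board and move on to the saddle point. Where on the stretch does it lie? The transition state comes at 56% of the stretch of the path in which the bonds change. The same four bonds at that saddle point are our next stop. At 56% of the stretch of the path in which the bonds change the electronic energy at B3LYP-D3(BJ)/def2-SVP in the gas phase is 82.7 kcal/mol above the complex of the two partners, with C2-C5 at 1.65 Å (bond order 0.75), H4-O8 at 1.23 Å (0.42), C1-C2 at 1.83 Å (0.59), C4-H4 at 1.33 Å (0.46).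

One caution: the point at 56% of that stretch is not the path's end: its energy stands 49.3 kcal/mol above the minimum at the product end of the path. For the whole step the calculation has a reaction energy in electronic energy between the minima at the two ends of the path at B3LYP-D3(BJ)/def2-SVP in the gas phase that comes to 33.4 kcal/mol.

How high is the saddle point itself? The climb to it comes out as a barrier of 82.7 kcal/mol in electronic energy above the complex of the two partners at B3LYP-D3(BJ)/def2-SVP in the gas phase. Beside it stands a barrier of 91.1 kcal/mol in electronic energy above the complex of the two partners at ωB97M-V/def2-TZVP//B3LYP-D3(BJ)/def2-SVP in the gas phase. On that height, the blind forecast of 55.0 kcal/mol for the barrier in electronic energy above the complex of the two partners at B3LYP-D3(BJ)/def2-SVP in the gas phase lies 27.7 kcal/mol under the calculated value.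

And its place on the path? The blind forecast that the transition state would be late does not hold: judged by how far the bond changes have come, the transition state is central.

Do the bonds change together, or one after the other? Along the path C2-C5 changes before H4-O8, and along the path C2-C5 changes before C1-C2. Along the path C4-H4 lags behind C2-C5. For the shape of the path as a whole, the blind forecast that the path would run in two stages does not hold: along the path the bonds change in one stage.

How are the four bonds spaced along the stretch? C2-C5 is half changed at 39% of the stretch of the path in which the bonds change, and C1-C2 is half changed at 60% of that stretch. C4-H4 is half changed at 55% of that stretch, and H4-O8 is half changed at 55% of that stretch. The blind forecast that the alkynyl migration would come after the shift of H4 does not hold for C2-C5, which is half changed before either bond to H4. About H4, the blind forecast that C4-H4 would change before H4-O8 along the path stays open: the calculation does not settle it.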